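The question: how high is the barrier of this step, how long is the breaking bond at the transition state, and where on the path does that transition state stand?

The forecaster saw the structures and the bonds that change, and it saw no number of the calculation: no energy, no length and no bond order. The reaction before it is `CCC[C@:3](C)([C:5](=[O:9])[O-:7])[N+:4](=[O:10])[O-:6]>>CCC/[C:3](C)=[N+:4](/[O-:10])[O-:6].[C:5](=[O:9])=[O:7]`. As drawn, from left to right, this step is a loss of carbon dioxide from a nitroacetate anion.

On the left, C3 carries four groups: a propyl chain, a methyl group, the carboxylate carbon C5 and the nitro nitrogen N4. The negative charge of the carboxylate is drawn on O7, while N4 bears a positive charge and O6 a negative one. C5-C3 is the one bond drawn as breaking. On the right, C5 stands with O7 and O9 in carbon dioxide, and O7-C5 rises to a double bond. C3-N4 also rises to a double bond, and N4-O10 drops to a single bond, with a negative charge now drawn on O10 as well. Carbon dioxide is neutral as drawn, so the negative charge of the whole stays on the fragment that holds C3.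

The forecaster reasoned that the electron pair left behind on C3 would flow into the nitro group. It expected the negative charge on C3 to spread over both nitro oxygens at the transition state. The forecaster thought that C5-C3 would have to stretch before this delocalization developed, and it expected that stretch to set the height of the barrier. The bond should stand past its normal single-bond length at the saddle point. The forecaster expected a late transition state because the rehybridization of C3 should lag the bond stretch.

Now the breaking bond. The optimised structures have C5-C3 measuring 1.59 Å at the reactant end of the path and C5-C3 measuring 2.32 Å at the transition state. The forecast of 2.25 Å for C5-C3 turned out 0.07 Å too short, which counts as a hit.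

Next comes the question of how far the bonds have come. The charges are IAO charges and the bond orders are of Wiberg's kind, in the IAO basis, at B3LYP-D3(BJ)/ma-def2-SVP (with p functions on hydrogen). The breaking bond shows a C5-C3 bond order of 0.21 at the transition state, and C5-C3 stands at 76% of its change in bond order. In the carbon dioxide fragment stand an O7-C5 bond order of 1.80 and a C5-O9 bond order of 1.80. Around N4 the calculation has a C3-N4 bond order of 1.28, an N4-O10 bond order of 1.25 and an N4-O6 bond order of 1.25. Along the path the bonds change in one stage. The blind forecast that the transition state would be late holds: the transition state is late.

The energy remains. Unless the sentence names something else, read every energy as electronic energy at ωB97M-V/def2-TZVP on geometries from B3LYP-D3(BJ)/ma-def2-SVP (with p functions on hydrogen) in a conductor-like polarizable continuum model of water and every barrier as measured from the minimum at the reactant end of the path; the geometries were optimised in that medium too. The step as a whole carries a 12.8 kcal/mol reaction energy at ωB97M-V/def2-TZVP//B3LYP-D3(BJ)/ma-def2-SVP (with p functions on hydrogen) in a conductor-like polarizable continuum model of water, in electronic energy, between the minima at the two ends of the path. For the climb to the saddle point, the calculation gives a barrier of 19.6 kcal/mol at ωB97M-V/def2-TZVP//B3LYP-D3(BJ)/ma-def2-SVP (with p functions on hydrogen) in a conductor-like polarizable continuum model of water, in electronic energy, above the minimum at the reactant end of the path. The blind forecast of 22.0 kcal/mol for the barrier in electronic energy above the minimum at the reactant end of the path at ωB97M-V/def2-TZVP//B3LYP-D3(BJ)/ma-def2-SVP (with p functions on hydrogen) in a conductor-like polarizable continuum model of water turned out 2.4 kcal/mol too high.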